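Start with what hangs on the reacting atoms in `COC[C:1](COC)=[S+:8][O-:7].FC(F)(F)[C:4]#[CH:9]>>COC[C:1]1(COC)[S:8][O:7][CH:9]=[C:4]1C(F)(F)F`. C1 carries two methoxymethyl groups, each joined to it through its methylene carbon, C4 carries a trifluoromethyl group, and C9 carries a single hydrogen. The step drawn here, read from left to right, is a 1,3-dipolar cycloaddition of a sulfine (a thiocarbonyl oxide) to an alkyne.

On the left stand two separate molecules. The sulfine has a carbon-sulfur double bond, C1-S8, and its sulfur S8 holds the oxygen O7 by a single bond, with a formal plus charge on S8 and a formal minus charge on O7. Its partner is a terminal alkyne with the triple bond C4-C9. On the right stands one neutral molecule with a ring of five atoms, running from C1 to S8, O7, C9 and C4 and back to C1.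

Two bonds are new. C1-C4 joins the sulfine carbon to the alkyne carbon that bears the trifluoromethyl group, and O7-C9 joins the oxygen to the alkyne carbon that bears the hydrogen. As drawn, no bond breaks outright. C1-S8 drops to a single bond, and C4-C9 is a double bond on the right, inside the ring. Both formal charges are gone from the product as drawn. C1 there has four single bonds, to S8, to C4 and to the two methylene carbons of its side chains, and O7 stands between S8 and C9.

Each reaction energy is taken between the separate, relaxed molecules of the two sides; the geometries come from B3LYP-D3(BJ)/def2-SVP and stay the same at both levels; the energies are electronic, in the gas phase. At B3LYP-D3(BJ)/def2-SVP this step's reaction energy is -74.0 kcal/mol; at B3LYP-D3(BJ)/def2-TZVP it is -53.1 kcal/mol; that is a shift of +20.9 kcal/mol. Over 679 counted steps of this class, shifts run from +17.7 kcal/mol to +20.7 kcal/mol in eight cases of ten, with a median of +19.0 kcal/mol; among those counted, this step lies over that span. Given a further step of the class, add 19.0 kcal/mol to the value at B3LYP-D3(BJ)/def2-SVP, and the result estimates its reaction energy at B3LYP-D3(BJ)/def2-TZVP, with a margin of 1.7 kcal/mol, as far as that span reaches from the median; the margin tells how well the one level can stand in for the other in this class, not how accurate either is. On this step: -74.0 kcal/mol plus 19.0 kcal/mol gives -55.0 kcal/mol; the value computed at B3LYP-D3(BJ)/def2-TZVP is -53.1 kcal/mol; the difference, 1.9 kcal/mol, is outside the margin.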